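`C/[N:3]=[N+:9](\C)[N-:8]C(=O)C(F)(F)F.C[CH:5]=[CH2:1]>>C[N:3]1[N:9](C)[N:8](C(=O)C(F)(F)F)[CH2:1][C@@H:5]1C`

`COC(=O)[N-:8]/[N+:9](C)=[N:3]/C.C[CH:5]=[CH2:1]>>COC(=O)[N:8]1[N:9](C)[N:3](C)[C@@H:5](C)[CH2:1]1`

As drawn, from left to right, either reaction is a 1,3-dipolar cycloaddition of an azimine to an alkene.

The trifluoroacetyl member and the methoxycarbonyl member share their alkene and the backbone of their dipole. The alkene is propene: C5 carries the methyl group and is double-bonded to the end carbon C1. The dipole is an azimine, a chain of three nitrogens, N3, N9 and N8. N3 carries a methyl group and is double-bonded to N9; N9 carries a methyl group of its own and the formal positive charge; N8 is singly bonded to N9 and carries the formal negative charge. In both members the same two new bonds form: N3-C5 at one end of the chain and N8-C1 at the other. N3-N9 drops to a single bond and C5-C1 drops to a single bond. The one group that is changed sits on N8, directly on an atom that gains a bond: the trifluoroacetyl member has a trifluoroacetyl group there, and the methoxycarbonyl member has a methoxycarbonyl group, each joined through its carbonyl carbon. Each product is a saturated ring of five atoms, N3, N9, N8, C1 and C5, with no formal charges, methyl groups on N3, N9 and C5, and the changed group on N8.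

Gaps of 1.0 kcal/mol or less are left uncalled; the level B3LYP-D3(BJ)/def2-SVP and the gas phase apply to every barrier here; each structure is optimised at B3LYP-D3(BJ)/def2-SVP, and the harmonic frequencies are computed on it at the same level; for either member a barrier is the height above the separated molecules; a free energy here means 298.15 K and an ideal gas at 1 atm for every molecule; two freely moving molecules have become one body at the saddle point, which trades translation and rotation for vibration, and the free energy counts this trade where the electronic energy does not. The trifluoroacetyl member comes to a barrier of 3.8 kcal/mol in electronic energy, the methoxycarbonyl member to one of 5.2 kcal/mol: the trifluoroacetyl member has the lower barrier, by 1.4 kcal/mol. In free energy, the trifluoroacetyl member has a barrier of 19.1 kcal/mol and the methoxycarbonyl member one of 19.7 kcal/mol, a gap of 0.6 kcal/mol: too close to call. From electronic energy to free energy the trifluoroacetyl member's barrier moves by +15.3 kcal/mol and the methoxycarbonyl member's by +14.5 kcal/mol; the methoxycarbonyl member's barrier less the trifluoroacetyl member's makes a gap of +1.4 kcal/mol before the change and of +0.6 kcal/mol after, a move of 0.8 kcal/mol. Over 192 counted pairs, made of 165 reactions of this class, barriers move by 15.6 kcal/mol in the median, gaps by 0.5 kcal/mol, each taken without its sign; in eight of ten pairs the gap moves by 0.9 kcal/mol at most; of the 120 pairs whose gap is called in electronic energy, the order in free energy is the same in 101, the reverse in none and too close to call in 19; this pair is among those counted. When a further pair of the class is taken up, the gap in free energy is usually found within 0.9 kcal/mol of the gap in electronic energy; a barrier by itself moves by 15.6 kcal/mol in the median, at least twice as far as a gap (0.5 kcal/mol); how true the harmonic treatment is lies outside these numbers. This pair's gap moves by 0.8 kcal/mol, within the allowance of 0.9 kcal/mol; the pair's order, called in electronic energy, comes too close to call in free energy.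

How often such an estimate holds was counted on some computed cases of the class; for further cases it may hold less often.

The electronic barriers are better taken from ωB97M-V/def2-TZVP, which on the same geometries gives 10.8 kcal/mol for the trifluoroacetyl member and 12.0 kcal/mol for the methoxycarbonyl member.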